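The drawn structures come before anything else: `CCCC1(CCC)[C@H:2](NS(=O)(=O)c2sccc2)COC1=O.O=C1c2c(cccc2)C(=O)[N:3]1[O:4]>>c1sc(S(=O)(N[C:2]2COC(=O)C2(CCC)CCC)=O)cc1.c12ccccc1C([N:3](C2=O)[OH:4])=O`. The substrate on the left contains a five-membered ring that holds an ester group and a carbon bearing two propyl chains. A sulfonamide nitrogen stands on C2, the ring neighbour of that carbon, and C2 also bears H2. The partner on the right is the phthalimide oxyl, with O4 on N3. On the product side the former H2 sits on O4. The C2-H2 bond breaks and the H2-O4 bond forms. The reaction is a hydrogen atom transfer to the phthalimide N-oxyl radical.

What can be reasoned from these drawings alone? The forecaster was given the drawings, the changing bonds, the method and the questions, but no number. The forecaster reasoned that the nitrogen lone pair could help a radical developing at C2, but that the sulfonyl group should reduce this help considerably. The forecaster judged the oxyl radical electrophilic and the carbon-hydrogen bond at C2 electron-poor. It argued that this mismatch should raise the barrier somewhat. The forecaster assumed that the lost zero-point energy and a stiffer transition state would roughly cancel or add a little. The forecaster thought the oxygen-hydrogen bond formed would be no stronger than the carbon-hydrogen bond lost. It reasoned that the hydrogen should sit close to the centre between C2 and O4, slightly nearer oxygen.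

What stands behind the numbers that can test all this? The neural network potential OrbMol v2 yielded the geometries and energies. The potential imitates ωB97M-V with def2-TZVPD. The electronic energies were corrected by a small network trained on similar steps at the potential's target DFT level. The scale is gas-phase free energy (low modes after Grimme, 1 atm and 298 K), from the complex of both partners.

What is the barrier? The computation returns a 19.4 kcal/mol barrier. The blind guess of 15.0 kcal/mol for the barrier was 4.4 kcal/mol too low. What does the step cost overall? It carries a 4.9 kcal/mol reaction energy, between the minima at either end, with the products still together as one complex. Just one starting conformer and arrangement of the partners was followed.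

Now the geometry, beginning with a bond that needs checking in its own right. The N3-O4 bond is drawn single on both sides. The three pictures give N3-O4 of length 1.25 Å at the start of the path, an N3-O4 distance of 1.32 Å at the saddle point and an N3-O4 distance of 1.36 Å at the end of the path.

How far has the breaking bond stretched? The optimised structures have C2-H2 of length 1.10 Å at the reactant end and a C2-H2 distance of 1.29 Å at the saddle point. The guess of 1.32 Å for C2-H2 ended up 0.03 Å too long.

And the forming bond? The computed structures show H2-O4 at 0.98 Å at the path's product end and an H2-O4 distance of 1.26 Å in the transition structure. The guess of 1.20 Å for H2-O4 came out 0.06 Å too short. The drawing leaves out a hydrogen bond from a hydrogen on nitrogen that stays on its atom to a carbonyl oxygen (two bonds from N3), present at all three points. The thermal terms were taken from the potential without the correction.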